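A: The forecaster reasoned from `c1c(ccc(c1)N1CCC([N:5](C[C@@H](Oc2c3ccc(nc3ccc2)O)O)CCC[CH2:2][Br:7])CC1)C[C@@H]1C(NC(S1)=O)=O>>C1[CH2:2][N+:5](C2CCN(c3ccc(cc3)C[C@H]3SC(=O)NC3=O)CC2)(C[C@@H](Oc2c3c(nc(cc3)O)ccc2)O)CC1.[Br-:7]` that two neutral centres would turn into a cation and a bromide anion.

B: The step is a displacement of bromide by an amine of the same chain, which closes a ring. Reading the drawing, N5 bears a chain of four carbons that ends at C2, and C2 bears Br7. In the product, N5 and C2 sit in a five-membered ring and N5 carries a positive charge. N5-C2 forms and C2-Br7 breaks. What would those new charges mean for the barrier?

A: The forecaster reasoned that nothing in gas phase would stabilise the growing charges, and that the barrier should suffer for it.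

B: What would pull the other way?

A: The forecaster expected the five-membered closure to cost little entropy. It thought bromide a good leaving group, and it pictured the departing ion within electrostatic reach of the ammonium centre. The hydroxyl group might also fold toward that bromide and add some stabilisation.

B: And on the opposing side?

A: The forecaster judged that N5 would pay a price on becoming quaternary, with a secondary piperidinyl carbon and a branched side chain on it.

B: How would the two bonds look at the saddle point?

A: The forecaster expected much of the C2-Br7 stretching to be done there. It reasoned that the tether and the substituents on nitrogen would keep N5-C2 a little longer than in an unconstrained case.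

B: Now to the calculation.

A: The source of both geometries and energies is OrbMol v2, which is a neural network potential. Gas-phase free energy (1 atm, 298 K, low modes after Grimme) is meant, counted from the reactant-side minimum.

B: How large is the barrier?

A: The calculation yields a barrier that comes to 27.0 kcal/mol. The blind guess of 23.0 kcal/mol for the barrier proved 4.0 kcal/mol too low. The barrier is that of one starting conformer.

B: And the balance between the two sides of the step?

A: That balance stands at a -0.5 kcal/mol reaction energy from the first minimum to the last, where the products remain together as an ion pair.

B: Now the two bonds.

A: GFN2-xTB provided the Wiberg bond orders. The transition state carries a bond order of 0.51 for C2-Br7 in the transition structure and a bond order of 0.36 for N5-C2.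

B: What are the distances for C2-Br7?

A: The calculation yields a C2-Br7 separation of 1.95 Å at the reactant end and a C2-Br7 distance of 2.55 Å in the transition state. The forecast of 2.55 Å for C2-Br7 proved right to the printed digit.

B: And for N5-C2?

A: The optimised structures give N5-C2 at 1.54 Å at the product end of the path and an N5-C2 distance of 2.00 Å at the transition state. The forecast of 2.08 Å for N5-C2 proved 0.08 Å too long. The potential approximates ωB97M-V in def2-TZVPD.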